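`c1coc([C@@H:1]([CH3:9])[O:3][CH:8]=[O:5])c1>>c1coc([CH:1]=[CH2:9])c1.[O:3]=[CH:8][OH:5]`

`Fc1ccccc1[C@@H:1]([CH3:9])[O:3][CH:8]=[O:5]>>Fc1ccccc1[CH:1]=[CH2:9].[O:3]=[CH:8][OH:5]`

Each of the two reactions drawn here, read from left to right, is an ester pyrolysis (syn elimination of an acid from a carboxylic or carbonic ester).

The one change between the two structures is the group on C1: a 2-furyl ring in the 2-furyl member, a 2-fluorophenyl ring in the 2-fluorophenyl member. Each reactant is a formate ester of a secondary alcohol: C1 bears the ring, the methyl carbon C9 and the ester oxygen O3, and O3 is joined to the formyl carbon C8, which carries the carbonyl oxygen O5. The 2-furyl group is a five-membered ring with one oxygen, attached through a carbon next to that oxygen. The 2-fluorophenyl group is a six-membered carbon ring with fluorine on the ring carbon next to the point of attachment. In both reactions H9-O5 forms, while H9-C9 and C1-O3 break. C9-C1 rises to a double bond, O3-C8 rises to a double bond, and C8-O5 drops to a single bond. The reacting atoms form a ring of six atoms at the transition state. The varied group stands directly on C1, a reacting atom that loses its bond to O3. Each reaction yields formic acid and an alkene in which the ring is attached to the vinyl unit of C1 and C9.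

One set of geometries, from B3LYP-D3(BJ)/def2-SVP, serves both levels; all barriers here are electronic energies in the gas phase; a barrier means, for both members, the height above the reactant at its lowest located minimum; a gap is called only where it is larger than 1.0 kcal/mol.

At B3LYP-D3(BJ)/def2-SVP the calculation gives 39.9 kcal/mol for the 2-furyl member and 43.5 kcal/mol for the 2-fluorophenyl member; the gap is 3.6 kcal/mol, and the lower barrier is the 2-furyl member's.

At ωB97M-V/def2-TZVP the barrier is 47.2 kcal/mol for the 2-furyl member and 49.6 kcal/mol for the 2-fluorophenyl member; between the two lies a gap of 2.4 kcal/mol, the 2-furyl member being the lower.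

Set against B3LYP-D3(BJ)/def2-SVP, ωB97M-V/def2-TZVP moves the 2-furyl member's barrier by +7.3 kcal/mol and the 2-fluorophenyl member's by +6.1 kcal/mol; with its sign, as the 2-fluorophenyl member's barrier less the 2-furyl member's, the gap reads +3.6 kcal/mol and then +2.4 kcal/mol: a move of 1.2 kcal/mol.

Taking the counted pairs of the class together, 193 pairs of 208 reactions, by size, the median move is 5.0 kcal/mol for a barrier and 0.6 kcal/mol for a gap, and eight gaps of ten move by 1.2 kcal/mol or less; 137 of the pairs have a gap that is called at B3LYP-D3(BJ)/def2-SVP: at ωB97M-V/def2-TZVP the order is kept in 124 of these, turned round in none and too close to call in 13; this pair is one of those counted.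

When a further pair of the class is taken up, the gap at ωB97M-V/def2-TZVP is usually found within 1.2 kcal/mol of the gap at B3LYP-D3(BJ)/def2-SVP; a single barrier is another matter: its median move, 5.0 kcal/mol, is at least twice the gap's, 0.6 kcal/mol; the 1.2 kcal/mol comes from the spread of the gaps' moves and says nothing of the error of either level.

Here the gap moves by 1.2 kcal/mol, which is within the allowance of 1.2 kcal/mol; and the order stands: the lower barrier is the 2-furyl member's at B3LYP-D3(BJ)/def2-SVP and at ωB97M-V/def2-TZVP.

How often such an estimate holds was counted on some computed cases of the class; for further cases it may hold less often.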